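Look at what is drawn, class: `Br[c:2]1[cH:9][cH:1]o[cH:3]1.FC(F)[CH:8]=[O:4]>>FC(F)[C@H:8]1[C@H:3]2O[C@H:1]([CH:9]=[C:2]2Br)[O:4]1`. In `Br[c:2]1[cH:9][cH:1]o[cH:3]1` the bromine sits on C2, and C2 is joined to C3, one of the two ring carbons that react; the ring oxygen links C3 to the other, C1. The partner is an aldehyde, `[O:4]=[CH:8]C(F)F`, with its carbon C8 and its oxygen O4. Two bonds form: C3-C8 and C1-O4. In the same step C8-O4 drops to a single bond and C2-C9 rises to a double bond.

What is changed? Only the group on C8: difluoromethyl in one member, and in the other oxazol-2-yl, as in `O=Cc1ncco1`. That group stands on an atom that gains a bond.

What would you forecast from the structures alone? The forecaster reasoned that the barrier would depend on how low the empty orbital of the carbonyl would lie. It reasoned that the two fluorines would pull density away from the carbonyl through the bonds and make C8 a stronger electrophile. The forecaster argued that the oxazol-2-yl ring would also lower that orbital by conjugation, but that the same conjugation would stabilize the starting aldehyde and would be partly lost on the way to the transition state. The forecaster concluded that the difluoromethyl member would have the lower barrier, and it guessed a figure for the gap.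

Here the level is ωB97M-V/def2-TZVP//B3LYP-D3(BJ)/def2-SVP in the gas phase, energies are told in electronic energy and a barrier is measured from the separated molecules, save where something else is named. The blind forecast that the difluoromethyl member would have the lower barrier holds: the barrier in electronic energy above the separated molecules at ωB97M-V/def2-TZVP//B3LYP-D3(BJ)/def2-SVP in the gas phase for the difluoromethyl member, 16.9 kcal/mol, is lower than that for the oxazol-2-yl member, 21.2 kcal/mol. On the size of the gap, the blind forecast of 2.0 kcal/mol for the gap by which the difluoromethyl member would lie below the other, both barriers taken in electronic energy above the separated molecules at ωB97M-V/def2-TZVP//B3LYP-D3(BJ)/def2-SVP in the gas phase, came out 2.3 kcal/mol too small. Going across the pair, the barrier in electronic energy above the separated molecules at ωB97M-V/def2-TZVP//B3LYP-D3(BJ)/def2-SVP in the gas phase of the oxazol-2-yl member lies 4.3 kcal/mol above that of the difluoromethyl member.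

What do you find at the two saddle points? Start with C3-C8, the new bond on the atom that carries the group. C3-C8 at the transition state of the difluoromethyl member, 1.84 Å, is shorter than that bond at the transition state of the oxazol-2-yl member, 1.88 Å. By bond order is meant the Wiberg bond order in the IAO basis, at B3LYP-D3(BJ)/def2-SVP, and the share of its change in bond order that C3-C8 has made at the transition state of the difluoromethyl member, 63%, and that at the transition state of the oxazol-2-yl member, 63%, are about the same.

Now turn to the other new bond, C1-O4, on the aldehyde oxygen. C1-O4 at the transition state of the oxazol-2-yl member, 1.97 Å, is shorter than that bond at the transition state of the difluoromethyl member, 2.08 Å, and the share of its change in bond order that C1-O4 has made at the transition state of the difluoromethyl member, 36%, is smaller than that at the transition state of the oxazol-2-yl member, 44%. Within each member, at the transition state of the difluoromethyl member, C3-C8 is further along than C1-O4, and C3-C8 is further along than C1-O4 at the transition state of the oxazol-2-yl member. Along the path, the transition state is central in both members.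

Where does each step end? The reaction energy in electronic energy between the separate, relaxed molecules of the two sides at ωB97M-V/def2-TZVP//B3LYP-D3(BJ)/def2-SVP in the gas phase for the difluoromethyl member, -7.0 kcal/mol, is lower than that for the oxazol-2-yl member, -0.5 kcal/mol.

Which way does the C1-O4 distance go with the barrier in this pair?

In this pair the lower barrier in electronic energy above the separated molecules at ωB97M-V/def2-TZVP//B3LYP-D3(BJ)/def2-SVP in the gas phase goes with the longer C1-O4 distance at the transition state.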